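Start with what hangs on each atom in `C[O:4][C@@H:5](C)[O:7][CH:3](C)C>>C[CH:5]=[O:7].C[O:4][CH:3](C)C`. C5 carries a hydrogen, a methyl group and two oxygens, O4 and O7. O4 has a methyl group on its far side. O7 links C5 to C3, and C3 carries a hydrogen and two methyl groups: an isopropyl carbon. This is a mixed acetal, with a methoxy group and an isopropoxy group on one carbon. Nothing in the drawing carries a charge, and no second reagent appears on the left. One molecule goes in and two come out, the aldehyde `C[CH:5]=[O:7]` and the ether `C[O:4][CH:3](C)C`. Comparing the two sides, C3-O7 breaks, C5-O4 breaks, C3-O4 forms and C5-O7 rises to a double bond. The isopropyl carbon ends up on O4, and C5 with O7 becomes the carbonyl group. C5 is a stereocentre on the left and has lost that status on the right. The methyl groups stay as drawn. The reacting atoms C3, O4, C5 and O7 form a ring of four atoms at the transition state.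

What would one predict from that drawing alone? The forecaster reasoned that such a ring would force the migrating carbon to sit between two oxygens with poorly aligned orbitals. It argued that the products would bring little stabilisation to offset that cost. The forecaster reasoned that C5 losing O4 would leave a cation supported by the lone pair of O7. It judged that C3 would tolerate positive charge with less support. So the forecaster expected C5-O4 to stretch first. C5 and O7 should then take on oxocarbenium character. That polarisation was thought to weaken C3-O7 and to turn O4 into the nucleophile that captures C3. The forecaster pictured two successive events on one saddle: ionisation of the acetal, then transfer of the isopropyl carbon. The transition state should sit roughly midway.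

Now for what the calculation has to say. For everything that comes next, barriers are counted from the minimum at the reactant end of the path; unless something else is named they are given in electronic energy, in the gas phase, at B3LYP-D3(BJ)/def2-SVP. Likewise, by bond order is meant the Wiberg bond order in the IAO basis, by charge the IAO charge.

The first thing I want from any route like this is the height of the climb. The saddle point comes with a barrier of 69.5 kcal/mol in electronic energy above the minimum at the reactant end of the path at B3LYP-D3(BJ)/def2-SVP in the gas phase. Beside it stands a barrier of 73.0 kcal/mol in electronic energy above the minimum at the reactant end of the path at ωB97M-V/def2-TZVP//B3LYP-D3(BJ)/def2-SVP in the gas phase. On the height, the blind forecast of 52.0 kcal/mol for the barrier in electronic energy above the minimum at the reactant end of the path at B3LYP-D3(BJ)/def2-SVP in the gas phase came out 17.5 kcal/mol too low.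

Where does that saddle point fall among the bond changes? The transition state lies at 42% of the stretch of the path in which the bonds change. The bonds to look at there are the two on C3 and the one between C5 and O4. 42% into the stretch of the path in which the bonds change, the electronic energy at B3LYP-D3(BJ)/def2-SVP in the gas phase stands at 69.5 kcal/mol above the minimum at the reactant end of the path; C3-O4 is 2.09 Å long (bond order 0.34), C3-O7 is 2.27 Å long (0.28), C5-O4 is 1.54 Å long (0.72). The blind forecast that the transition state would be central holds: judged by how far the bond changes have come, the transition state is central. At the transition state, C3-O4 is less advanced than C3-O7, and C3-O7 is further along than C5-O4 at the transition state.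

One snapshot is only one snapshot, so what about the timing over the whole stretch? A synthetic chemist wants each bond clocked on its own. C3-O7 is half changed at 30% of the stretch of the path in which the bonds change, C3-O4 is half changed at 50% of that stretch, and C5-O4 is half changed at 61% of that stretch. Along the path C3-O4 lags behind C3-O7. On the sequence, the blind forecast that C5-O4 would change before C3-O7 along the path does not hold: along the path C5-O4 lags behind C3-O7. The forecast that the path would run in two stages does not hold: along the path the bonds change in one stage.

The final place to look is the far edge of the stretch, with the same three bonds in view. 99% into the stretch of the path in which the bonds change, the electronic energy at B3LYP-D3(BJ)/def2-SVP in the gas phase stands at 22.3 kcal/mol above the minimum at the reactant end of the path; C3-O4 is 1.46 Å long (bond order 0.91), C3-O7 is 2.73 Å long (0.00), C5-O4 is 2.13 Å long (0.13). The point at 99% of that stretch is not the path's end: its energy stands 16.7 kcal/mol above the minimum at the product end of the path. The step comes out with a 5.6 kcal/mol reaction energy in electronic energy between the minima at the two ends of the path at B3LYP-D3(BJ)/def2-SVP in the gas phase.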